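Bonds to make and break in `CC(C)(c1ccccc1F)[C:7]#[CH:1].Cl[B:6](Cl)[Cl:5]>>CC(C)(c1ccccc1F)/[C:7](=[CH:1]/[Cl:5])[B:6](Cl)Cl`: C7-B6 and C1-Cl5 form, B6-Cl5 breaks. As drawn, from left to right, this step is a haloboration of an alkyne, boron and the halogen adding to one side over four centres.

Left side, two molecules. One is a terminal alkyne, `[CH:1]#[C:7]C(C)(C)c1ccccc1F`. C1 is the alkyne end and carries one hydrogen. C7, its partner in the triple bond, carries one carbon substituent, and that substituent carbon holds two methyl groups and a phenyl ring. The ring has a fluorine on the carbon next to the point of attachment. The other molecule is boron trichloride, `Cl[B:6](Cl)[Cl:5]`, with three chlorines on B6, and Cl5 is one of those three.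

Right side, one molecule: `CC(C)(/[C:7](=[CH:1]/[Cl:5])[B:6](Cl)Cl)c1ccccc1F`, an alkenyl dichloroborane. Cl5 passes from B6 to C1. The new bond C7-B6 links the boron to the alkyne carbon with the carbon substituent, which leaves B6 with two chlorines and C7 as its three partners. C7-C1 drops to a double bond. Each alkene carbon now has two substituents: C7 bears B6 and the carbon substituent, and C1 bears Cl5 and its hydrogen. The product is drawn as one defined alkene isomer, with B6 and Cl5 cis across C7-C1 and the carbon substituent trans to Cl5.

The comparison is of electronic energies in the gas phase; both levels are run on one set of geometries, from B3LYP-D3(BJ)/def2-SVP; a reaction energy is the difference between the separate, relaxed molecules of the two sides. For this step the calculation gives a reaction energy of -19.4 kcal/mol at B3LYP-D3(BJ)/def2-SVP and of -15.5 kcal/mol at ωB97M-V/def2-TZVP; that is a shift of +3.9 kcal/mol. Over 62 counted steps of this class, the same change of level shifts the reaction energy by +3.8 kcal/mol in the median, by +2.6 kcal/mol to +4.3 kcal/mol in eight of ten; this step, one of those counted, lies inside that span. As to a further step of the class, its reaction energy at B3LYP-D3(BJ)/def2-SVP plus 3.8 kcal/mol stands for the one at ωB97M-V/def2-TZVP; the margin is 1.2 kcal/mol (how far the span above reaches from its median); the margin tells how well the one level can stand in for the other in this class, not how accurate either is. Applied to this step, the rule turns -19.4 kcal/mol into -15.6 kcal/mol (plus 3.8 kcal/mol); the value computed at ωB97M-V/def2-TZVP is -15.5 kcal/mol, 0.1 kcal/mol away, inside the margin.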